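The acetoxy member: `CO[C:4]1=[N:5][C@H:2](OC(C)=O)[CH2:9]1>>CO[C:4](/[N:5]=[CH:2]/OC(C)=O)=[CH2:9]`. The 1,3-dioxolan-2-yl member: `CO[C:4]1=[N:5][C@H:2](C2OCCO2)[CH2:9]1>>CO[C:4](/[N:5]=[CH:2]/C1OCCO1)=[CH2:9]`. Taken from left to right as drawn, the one reaction is a four-electron ring opening of a 1-azetine and so is the other.

The single change between the two structures is the group on C2: the acetoxy member carries an acetoxy group there, the 1,3-dioxolan-2-yl member a 1,3-dioxolan-2-yl group. The acetoxy group is joined to C2 through an oxygen atom, the 1,3-dioxolan-2-yl group through the ring carbon that stands between its two oxygen atoms. On the left-hand side of each reaction stands a four-membered ring of one nitrogen and three carbons. Its atoms run C4, N5, C2, C9 and back to C4. On the right-hand side of each reaction stands an open chain that runs C9, C4, N5, C2. The same bonds change in both members. C9-C2 breaks. C9-C4 rises to a double bond. N5-C2 rises to a double bond. C4-N5 drops to a single bond. On the left-hand side the group stands directly on C2, a ring atom and the shared end of C9-C2 and N5-C2. On the right-hand side the group stands on C2 at the end of the chain, directly on the new double bond N5-C2.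

The structures of reactants and products were optimised once, at B3LYP-D3(BJ)/def2-SVP, and both levels use them; two reaction energies within 1.0 kcal/mol of each other are too close to call; otherwise the more negative one is named as the lower; gas phase and electronic energy are common to the four reaction energies; one definition serves both members: right-hand side less left-hand side, taken between the reactant and the product, each at its lowest located minimum. The acetoxy member's reaction energy at M06-2X/def2-TZVP amounts to 4.0 kcal/mol, the 1,3-dioxolan-2-yl member's to 7.0 kcal/mol; the difference comes to 3.0 kcal/mol, and the lower value belongs to the acetoxy member. At ωB97M-V/def2-TZVP the reaction energy of the acetoxy member is 5.8 kcal/mol and that of the 1,3-dioxolan-2-yl member 9.1 kcal/mol: the acetoxy member is lower in reaction energy by 3.3 kcal/mol. On paper, the 1,3-dioxolan-2-yl member's reaction forwards and the acetoxy member's backwards add up to an exchange, whose energy is the 1,3-dioxolan-2-yl member's reaction energy less the acetoxy member's. On going from M06-2X/def2-TZVP to ωB97M-V/def2-TZVP the reaction energy of the acetoxy member shifts by +1.8 kcal/mol, the one of the 1,3-dioxolan-2-yl member by +2.1 kcal/mol: the difference goes from +3.0 kcal/mol to +3.3 kcal/mol, a change of 0.3 kcal/mol. From 336 reactions of this class 399 pairs were formed and counted: the median shift of a reaction energy is 2.1 kcal/mol in size, the median change of a difference 0.2 kcal/mol; eight in ten differences change by 0.6 kcal/mol or less; ranking is possible at M06-2X/def2-TZVP for 296 pairs: at ωB97M-V/def2-TZVP the ranking comes out the same in 273, opposite in none, too close to call in 23; this pair was itself counted. Looking ahead to the next pair of this class, no correction is applied: the difference at M06-2X/def2-TZVP is taken over at ωB97M-V/def2-TZVP, and eight times out of ten that misses by 0.6 kcal/mol or less; of the 296 ranked pairs the ranking survives in 273; single reaction energies are shifted at least twice as much, 2.1 kcal/mol against 0.2 kcal/mol in the median; what is measured is the change of level, not the error of either level. Held against that rule, this pair's difference changes by 0.3 kcal/mol, within the rule's 0.6 kcal/mol; the ranking is the same both times: the acetoxy member lies lower at M06-2X/def2-TZVP and at ωB97M-V/def2-TZVP.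

How often such an estimate holds was counted on some computed cases of the class; for further cases it may hold less often.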